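`O=[C:4]=[CH:6]Br.Fc1ccc([CH:2]=[O:1])cc1`

A bromine and a hydrogen sit on C6 of `O=[C:4]=[CH:6]Br`, and C6 is double-bonded to C4, which carries a doubly bonded oxygen of its own. In `[O:1]=[CH:2]c1ccc(F)cc1` the carbonyl carbon C2 carries a hydrogen and a para-fluorophenyl ring, and its oxygen is O1. The change as drawn is `O=[C:4]=[CH:6]Br.Fc1ccc([CH:2]=[O:1])cc1>>O=[C:4]1[C@H:6](Br)[C@@H:2](c2ccc(F)cc2)[O:1]1`. As drawn, from left to right, this step is a [2+2] cycloaddition of a ketene with a carbonyl compound to a beta-lactone. Two bonds form, C6-C2 and C4-O1. C6-C4 drops to a single bond, and C2-O1 drops to a single bond. The product holds a four-membered ring, with the bromine and the aryl group on neighbouring carbons.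

The forecaster reasoned that bromine on C6 would make the ketene more electrophilic and would lower the barrier against a bare ketene. The forecaster thought the para-fluorophenyl group would slightly weaken O1 as a donor. The ring could also support cationic character on C2. The forecaster judged neither effect to be large. The forecaster assumed that the absence of a catalyst on the aldehyde would keep the barrier up.

For the balance of the step, the forecaster reasoned that two new sigma bonds would outweigh the two pi bonds given up. Closing a four-membered ring should take part of that gain back. Losing the conjugation between the aryl ring and the carbonyl should do the same, and the forecaster expected the stability of the ketene to temper it further, a mistaken premise, since this ketene is a reactive, high-energy molecule.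

Now for the numbers. Energies are given in electronic energy at ωB97M-V/def2-TZVP//B3LYP-D3(BJ)/def2-SVP in the gas phase, unless something else is named, and a barrier is counted from the separated molecules. For the step as drawn, the calculation finds a 17.0 kcal/mol barrier in electronic energy above the separated molecules at ωB97M-V/def2-TZVP//B3LYP-D3(BJ)/def2-SVP in the gas phase. The blind forecast of 29.0 kcal/mol for the barrier in electronic energy above the separated molecules at ωB97M-V/def2-TZVP//B3LYP-D3(BJ)/def2-SVP in the gas phase lies 12.0 kcal/mol over the calculated value.

The next question is what the same structures give with other methods. With the saddle point and the minima on both sides kept as optimised at B3LYP-D3(BJ)/def2-SVP, the barrier in electronic energy above the separated molecules in the gas phase comes to 10.5 kcal/mol at B3LYP-D3(BJ)/def2-SVP, 13.9 kcal/mol at B3LYP/6-31G(d), 17.0 kcal/mol at M06-2X/def2-TZVP, 17.5 kcal/mol at ωB97X-D/def2-TZVP and 17.0 kcal/mol at ωB97M-V/def2-TZVP. Now take each method in turn against the one that produced the geometries. To begin with, going from B3LYP-D3(BJ)/def2-SVP to B3LYP/6-31G(d)//B3LYP-D3(BJ)/def2-SVP, in electronic energy in the gas phase, raises the barrier, counted from the separated molecules, by 3.4 kcal/mol. Next, going from B3LYP-D3(BJ)/def2-SVP to M06-2X/def2-TZVP//B3LYP-D3(BJ)/def2-SVP, in electronic energy in the gas phase, raises the barrier, counted from the separated molecules, by 6.5 kcal/mol. The third comparison is this: going from B3LYP-D3(BJ)/def2-SVP to ωB97X-D/def2-TZVP//B3LYP-D3(BJ)/def2-SVP, in electronic energy in the gas phase, raises the barrier, counted from the separated molecules, by 7.1 kcal/mol.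

That leaves where the step leads, the lactone. The path ends with a reaction energy of -27.2 kcal/mol in electronic energy between the minima at the two ends of the path at ωB97M-V/def2-TZVP//B3LYP-D3(BJ)/def2-SVP in the gas phase. The same path also carries a reaction energy of -23.4 kcal/mol in electronic energy between the minima at the two ends of the path at B3LYP-D3(BJ)/def2-SVP in the gas phase. The free partners and the free lactone come out with a reaction energy of -32.7 kcal/mol in electronic energy between the separate, relaxed molecules of the two sides at ωB97M-V/def2-TZVP//B3LYP-D3(BJ)/def2-SVP in the gas phase. The blind forecast of -18.0 kcal/mol for the reaction energy in electronic energy between the separate, relaxed molecules of the two sides at ωB97M-V/def2-TZVP//B3LYP-D3(BJ)/def2-SVP in the gas phase lies 14.7 kcal/mol over the calculated value.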